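Look at the groups around the reacting atoms in `[N-:4]=[N+:8]=[O:2].CC(=O)OC[CH:9]=[C:1](C)C>>CC(=O)OC[C@H:9]1[N:4]=[N:8][O:2][C:1]1(C)C`. Which atoms are those? On the alkene they are C1 and C9, the two ends of the carbon-carbon double bond. C1 bears two methyl groups. C9 bears one hydrogen and a methylene group, and that methylene carries the oxygen of an acetate ester. As drawn, from left to right, this step is a 1,3-dipolar cycloaddition of nitrous oxide to an alkene.

Now turn to the other molecule, `[N-:4]=[N+:8]=[O:2]`. You have three atoms in a row: N4 at one end, N8 in the middle and O2 at the other end. As drawn, N8 has a double bond to each neighbour, N4 has a formal negative charge, N8 has a formal positive charge, and O2 is formally neutral.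

What has to happen between these two molecules? Each end of the three-atom chain must bond to one end of the alkene. O2 joins C1, the carbon with the two methyl groups, and N4 joins C9, the carbon with the hydrogen and the methylene group. So O2-C1 forms, and N4-C9 forms in the same step. C1-C9 drops to a single bond, and O2-N8 drops to a single bond. The bonds of the ester group stay as drawn.

And what is new in the product? It has a ring of five atoms, and the formal charges are gone. C1 now bears O2 beside its two methyl groups. C9 now bears N4 beside its hydrogen and its methylene group, and it is drawn as a stereocentre.

Counted from the separated molecules: electronic energies, gas phase, geometries from B3LYP-D3(BJ)/def2-SVP throughout. This step's barrier is 32.3 kcal/mol at M06-2X/def2-TZVP and 29.2 kcal/mol at ωB97M-V/def2-TZVP: it moves by -3.1 kcal/mol. In its class, 75 steps computed alike, the same change comes to -3.1 kcal/mol in the median and to between -3.5 kcal/mol and -2.7 kcal/mol in eight of ten: this step lies inside that span. In eight of ten or more of these steps the class's median, added to the barrier at M06-2X/def2-TZVP, gave the barrier at ωB97M-V/def2-TZVP to within 0.4 kcal/mol: on a next step of the class computed alike allow for that much. Held against this step: the sum, 29.2 kcal/mol, lies 0.0 kcal/mol from the barrier at ωB97M-V/def2-TZVP, 29.2 kcal/mol: inside the allowance.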